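`FC(F)(F)[C:1]#[N+:7][O-:3].CO/[CH:4]=[CH:2]\C`

Let us start with the bonds. C1-C2 forms and O3-C4 forms, and these are the only two new bonds you need. Look at the partners. One is `FC(F)(F)[C:1]#[N+:7][O-:3]`, a chain in which C1 carries the trifluoromethyl group and is joined to N7, and N7 is joined to O3, which bears the formal negative charge. The other is `CO/[CH:4]=[CH:2]\C`, where C4 carries the methoxy group and C2 carries a methyl group. Join the carbon end of the chain to C2 and the oxygen end to C4, and you have `CO[C@@H:4]1[O:3][N:7]=[C:1](C(F)(F)F)[C@@H:2]1C`, a ring of five atoms as drawn.

What happens to the bonds that were already there? C1-N7 drops to a double bond. C2-C4 drops to a single bond. Nothing breaks outright.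

That leaves you with three questions. Where on the path does the transition state lie? How high is it? And do the two new bonds change side by side, or one after the other?

To follow a path you need a convention for the energies. Here it is: unless something else is named, an energy here is an electronic energy at B3LYP-D3(BJ)/def2-SVP in the gas phase, and a barrier is counted from the complex of the two partners. And whenever a bond order comes up, bond orders are Wiberg bond orders in the IAO basis.

Now walk from the reactant end. The place to stop is the top of the energy profile, and the thing to look at there is the pair of gaps that have to close, one between the two carbons and one between oxygen and carbon. In the calculation, at 21% of the stretch of the path in which the bonds change the electronic energy at B3LYP-D3(BJ)/def2-SVP in the gas phase is 8.7 kcal/mol above the complex of the two partners, with C1-C2 at 2.24 Å (bond order 0.27), O3-C4 at 2.73 Å (0.12). On the position of the saddle point, the transition state comes at 21% of the stretch of the path in which the bonds change.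

How high is that, stated as a barrier? The path's own level yields a barrier of 8.7 kcal/mol in electronic energy above the complex of the two partners at B3LYP-D3(BJ)/def2-SVP in the gas phase. A second energy evaluation on the same geometry comes out as a barrier of 12.4 kcal/mol in electronic energy above the complex of the two partners at ωB97M-V/def2-TZVP//B3LYP-D3(BJ)/def2-SVP in the gas phase.

Next, the sequence. You have two gaps to watch all the way along. Which of them changes ahead of the other? The computed path settles it: along the path O3-C4 lags behind C1-C2.

Where does each bond reach its midpoint of change? For the carbon-carbon bond, C1-C2 is half changed at 34% of the stretch of the path in which the bonds change. For the oxygen-carbon bond, O3-C4 is half changed at 64% of that stretch.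

Finally, go to the product end of the stretch. Look again at the same two distances and their bond orders, and at the energy relative to where you began. Close to the ring as drawn, at 99% of the stretch of the path in which the bonds change the electronic energy at B3LYP-D3(BJ)/def2-SVP in the gas phase is 42.5 kcal/mol below the complex of the two partners, with C1-C2 at 1.52 Å (bond order 0.98), O3-C4 at 1.59 Å (0.80).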